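The bonds that have to be made and broken stand between the labelled atoms of this reaction: `O=[c:8]1[o:1][n:5][c:3](-[c:4]2cccc(-c3ccc(F)cc3)c2)[o:7]1>>O=[C:8]=[O:1].Fc1ccc(-c2ccc[c:4]([N:5]=[C:3]=[O:7])c2)cc1`. The step drawn here, read from left to right, is a loss of carbon dioxide from a dioxazolone to an isocyanate (the Lossen type).

C4-N5 forms. C4-C3 breaks, N5-O1 breaks and C8-O7 breaks. C3-O7 rises to a double bond, and O1-C8 rises to a double bond. N5 and C3 are neighbours on both sides of the arrow.

The reactant `O=[c:8]1[o:1][n:5][c:3](-[c:4]2cccc(-c3ccc(F)cc3)c2)[o:7]1` is one molecule built on a five-membered ring. Going round that ring one meets C8, O1, N5, C3 and O7, and O7 is bonded back to C8. C8 is the carbonyl carbon of the ring: besides O1 and O7 it bears an oxygen outside the ring, which carries no label and stays bonded to C8 on both sides of the arrow. O1 and O7 are the two ring oxygens. N5 is the ring nitrogen, bonded to O1 on one side and to C3 on the other, with no substituent of its own. C3 is the ring carbon that holds the substituent: an aryl group, joined through C4. C4 is a carbon of a benzene ring. Meta to C4 that ring bears a second benzene ring, and this second ring carries a fluorine atom para to the link between the two rings. The two benzene rings and the fluorine atom are drawn the same on both sides of the arrow.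

The product side is two molecules: carbon dioxide `O=[C:8]=[O:1]`, in which C8 bears O1 and the unlabelled oxygen, and the aryl isocyanate `[O:7]=[C:3]=[N:5][c:4]1cccc(-c2ccc(F)cc2)c1`, in which the aryl carbon C4 bears N5 and C3 bears only N5 and O7.

Both barriers count from the reactant at its lowest located minimum, at B3LYP-D3(BJ)/def2-SVP in the gas phase, with geometries and harmonic frequencies of that level; in this class one molecule passes through the saddle point. Added here is the change in zero-point energy, the energy that a molecule's vibrations keep even at absolute zero. The barrier goes from 42.3 kcal/mol in electronic energy to 39.0 kcal/mol with zero-point energy: by -3.3 kcal/mol. 233 reactions counted for the class: a median correction of -3.2 kcal/mol, four in five between -3.3 kcal/mol and -3.0 kcal/mol. Among these reactions a correction of -3.2 kcal/mol brought the electronic barrier to the one with zero-point energy, within a margin of 0.2 kcal/mol, in at least four cases in five. 42.3 kcal/mol less 3.2 kcal/mol leaves 39.1 kcal/mol; computed: 39.0 kcal/mol; the gap, 0.1 kcal/mol, lies inside the margin.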